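`CCC[C:7]#[N+:1][S-:3].c1coc([CH:5]=[CH2:6])c1>>CCC[C:7]1=[N:1][S:3][C@@H:5](c2ccco2)[CH2:6]1`

`COC(=O)C[C:7]#[N+:1][S-:3].c1coc([CH:5]=[CH2:6])c1>>COC(=O)C[C:7]1=[N:1][S:3][C@H:5](c2ccco2)[CH2:6]1`

The pair shown is made of two reactions of a single class: from left to right as drawn, a 1,3-dipolar cycloaddition of a nitrile sulfide to an alkene each time.

One change separates the two reactions: the group on C7, a propyl group in the propyl member and a (methoxycarbonyl)methyl group in the (methoxycarbonyl)methyl member. Everything in these notes goes for both members unless I name one.

Left-hand side: two molecules. One is the nitrile sulfide, with the atoms C7, N1 and S3 in a row, C7 triple-bonded to N1, a formal plus on N1 and a formal minus on S3. The other is the alkene, with C5 double-bonded to C6. C6 is a terminal methylene, and C5 carries a furan ring through the ring carbon next to the oxygen.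

Right-hand side: one molecule, with a five-membered ring of C7, N1, S3, C5 and C6 and no formal charges. C7-C6 forms and S3-C5 forms, so the two molecules are joined at both ends. C7-N1 drops to a double bond and C6-C5 drops to a single bond. No pair of atoms bonded on the left comes apart.

The changed group sits directly on C7, an atom whose bonds change. On the left, C7 is the nitrile sulfide carbon; on the right, it is the ring carbon holding the double bond to N1 and the new bond to C6. In the propyl member, C7 carries a three-carbon chain. In the (methoxycarbonyl)methyl member, it carries a methylene that holds the ester group, so one methylene stands between the ester carbon and C7.

Gas phase and electronic energy are common to the four reaction energies; one definition serves both members: right-hand side less left-hand side, taken between the separate, relaxed molecules of the two sides; lower means further towards the negative; at 1.0 kcal/mol or less apart, two reaction energies are too close to call; reactants and products keep the structures optimised at B3LYP-D3(BJ)/def2-SVP, at whichever level their energy is computed.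

At M06-2X/def2-TZVP, -41.1 kcal/mol is computed as the reaction energy of the propyl member, -46.8 kcal/mol as that of the (methoxycarbonyl)methyl member: a difference of 5.7 kcal/mol, and the (methoxycarbonyl)methyl member lies lower.

The propyl member has a reaction energy of -47.5 kcal/mol at ωB97M-V/def2-TZVP, the (methoxycarbonyl)methyl member one of -53.1 kcal/mol; the difference comes to 5.6 kcal/mol, and the lower value belongs to the (methoxycarbonyl)methyl member.

On paper, the (methoxycarbonyl)methyl member's reaction forwards and the propyl member's backwards add up to an exchange, whose energy is the (methoxycarbonyl)methyl member's reaction energy less the propyl member's.

The propyl member's reaction energy shifts by -6.4 kcal/mol between M06-2X/def2-TZVP and ωB97M-V/def2-TZVP; the (methoxycarbonyl)methyl member's shifts by -6.3 kcal/mol; the difference was -5.7 kcal/mol and becomes -5.6 kcal/mol: a change of 0.1 kcal/mol.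

For 1,131 pairs from 621 reactions of the class, the median shift of a reaction energy is 6.0 kcal/mol in size, the median change of a difference 0.4 kcal/mol; eight in ten differences change by 0.8 kcal/mol or less; a lower member is named at M06-2X/def2-TZVP in 890 pairs; at ωB97M-V/def2-TZVP that member stays lower in 823, gives way in none, and the call is too close in 67; that count includes this pair.

In the case of one more pair from this class, the difference at ωB97M-V/def2-TZVP can be put equal to the one at M06-2X/def2-TZVP, a rule that is off by 0.8 kcal/mol or less eight times out of ten; the ranking is kept in 823 of 890 ranked pairs; the 0.4 kcal/mol of a difference compares with 6.0 kcal/mol for a reaction energy on its own: at least double; the counts compare one setting with the other and give no verdict on either level.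

In this pair the difference changes by 0.1 kcal/mol, within the rule's 0.8 kcal/mol; the ranking is the same both times: the (methoxycarbonyl)methyl member lies lower at M06-2X/def2-TZVP and at ωB97M-V/def2-TZVP.

How often such an estimate holds was counted on some computed cases of the class; for further cases it may hold less often.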